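The question is this: in which two orientations can `CC[C:7](=[N+:1]=[N-:6])C(=O)OC` add across the triple bond of `[CH:2]#[C:4]C(F)F`, and what does the calculation find for the barrier of each?

Two bonds have to be made on either path, and no bond has to be broken outright. C7, the carbon that carries the ethyl group and the ester group, has to bond to one alkyne carbon, and the terminal nitrogen N6 has to bond to the other. As drawn, C7-N1 drops to a single bond, and C2-C4 goes from a triple to a double bond.

The two alkyne carbons differ: C4 carries the difluoromethyl group, and C2 carries a hydrogen. The fork lies here. On the substituted carbon at nitrogen path, drawn as `CC[C:7](C(=O)OC)=[N+:1]=[N-:6].FC(F)[C:4]#[CH:2]>>CC[C@:7]1(C(=O)OC)[N:1]=[N:6][C:4](C(F)F)=[CH:2]1`, C7-C2 forms and N6-C4 forms. Round the new ring the atoms run C7, N1, N6, C4, C2, and the difluoromethyl group stands on the ring carbon bonded to nitrogen. On the substituted carbon at carbon path, drawn as `CC[C:7](C(=O)OC)=[N+:1]=[N-:6].FC(F)[C:4]#[CH:2]>>CC[C@@:7]1(C(=O)OC)[N:1]=[N:6][CH:2]=[C:4]1C(F)F`, C7-C4 forms and N6-C2 forms. Round that ring the atoms run C7, N1, N6, C2, C4, and the difluoromethyl group stands on the ring carbon bonded to C7. Both products hold a ring of five atoms.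

Throughout, the bond orders are of Wiberg's kind, in the IAO basis, at B3LYP-D3(BJ)/def2-SVP. Three things are open. How far have the new bonds come at each transition state? How high is each barrier? Do the two transition states differ in how evenly the bonds form?

In each optimised transition state the reacting atoms form a ring of five atoms, and the carbonyl group on C7 is s-trans. Take the orientation that joins C7 to C2 and N6 to C4. There C7-C2 stands at 32% of its change in bond order at the transition state of the substituted carbon at nitrogen path, and N6-C4 stands at 23% of its change in bond order. The two forming bonds have made 28% of their change in bond order on average. Now the orientation that joins C7 to C4 and N6 to C2. Here C7-C4 stands at 28% of its change in bond order at the transition state of the substituted carbon at carbon path, and N6-C2 stands at 28% of its change in bond order. At the transition state of the substituted carbon at carbon path, C7-C4 and N6-C2 are about equally far along. The two forming bonds have made 28% of their change in bond order on average at the transition state of the substituted carbon at carbon path.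

With both saddle points in hand, the next question is the height of each. What follows is electronic energy at ωB97M-V/def2-TZVP on geometries from B3LYP-D3(BJ)/def2-SVP in the gas phase, with each barrier counted from the separated molecules, wherever nothing else is named. Set side by side, the barrier in electronic energy above the separated molecules at ωB97M-V/def2-TZVP//B3LYP-D3(BJ)/def2-SVP in the gas phase on the substituted carbon at nitrogen path, 13.8 kcal/mol, and that on the substituted carbon at carbon path, 14.1 kcal/mol, are about the same. As a gap, the barrier in electronic energy above the separated molecules at ωB97M-V/def2-TZVP//B3LYP-D3(BJ)/def2-SVP in the gas phase of the substituted carbon at carbon path and that of the substituted carbon at nitrogen path lie 0.3 kcal/mol apart, which counts as about the same. For the choice between the two orientations, the substituted carbon at nitrogen path and the substituted carbon at carbon path lie too close to name a winner.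

What of the two products, `CC[C@@]1(C(=O)OC)C=C(C(F)F)N=N1` and `CC[C@@]1(C(=O)OC)N=NC=C1C(F)F`? The reaction energy in electronic energy between the separate, relaxed molecules of the two sides at ωB97M-V/def2-TZVP//B3LYP-D3(BJ)/def2-SVP in the gas phase on the substituted carbon at nitrogen path, -52.0 kcal/mol, and that on the substituted carbon at carbon path, -52.7 kcal/mol, are about the same.

Where does each transition state stand on its path? The transition state is early in both paths, and the mean share of their change in bond order that the two forming bonds have made at the transition state of the substituted carbon at nitrogen path, 28%, and that at the transition state of the substituted carbon at carbon path, 28%, are about the same.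

How evenly do the two forming bonds advance on each path? The synchronicity at the transition state of the substituted carbon at nitrogen path, 0.85, is smaller than that at the transition state of the substituted carbon at carbon path, 0.99.

The two barriers have a second reading as well: the barrier in electronic energy above the separated molecules at B3LYP-D3(BJ)/def2-SVP in the gas phase on the substituted carbon at nitrogen path, 10.5 kcal/mol, is higher than that on the substituted carbon at carbon path, 9.3 kcal/mol.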